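I look at `C[C:6](=[O:9])[N:2](C)[Si:3](C)(C)C(F)F>>C/[C:6]([O:9][Si:3](C)(C)C(F)F)=[N:2]\C` and name the bonds straight away: Si3-O9 forms and Si3-N2 breaks. I read the left side atom by atom. Si3 carries two methyl groups and a difluoromethyl group, and its fourth bond goes to N2. N2 also holds a methyl group and is bonded to C6. C6 holds a methyl group and a double bond to O9. So Si3 and O9 are linked through N2 and C6. Now the right side. Si3 is bonded to O9, and its two methyl groups and its difluoromethyl group are unchanged. C6-O9 drops to a single bond. N2-C6 rises to a double bond. Both ends are single neutral molecules with the same atoms.

The step drawn here, read from left to right, is a 1,3-shift of a silyl group from nitrogen to oxygen.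

Three questions are open, and I take them in turn. How high is the saddle point between these two ends? From which point do I count that height? What happens to the number when the level changes and the structures stay?

I fix my terms before any energy: energies are given in electronic energy at ωB97M-V/def2-TZVP//B3LYP-D3(BJ)/def2-SVP in the gas phase, unless something else is named, and a barrier is counted from the reactant at its lowest located minimum. The calculation gives a barrier in electronic energy above the reactant at its lowest located minimum at ωB97M-V/def2-TZVP//B3LYP-D3(BJ)/def2-SVP in the gas phase that comes to 11.2 kcal/mol.

Now the starting point. The path itself begins at a minimum of its own. Counting from there, I have a barrier in electronic energy above the minimum at the reactant end of the path at ωB97M-V/def2-TZVP//B3LYP-D3(BJ)/def2-SVP in the gas phase that comes to 10.7 kcal/mol.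

Now the level. What does this same saddle point cost under each method at hand? Keeping the structures of the saddle point and of the minima on both sides as B3LYP-D3(BJ)/def2-SVP gave them, the barrier in electronic energy above the reactant at its lowest located minimum in the gas phase is 13.9 kcal/mol at B3LYP-D3(BJ)/def2-SVP, 11.9 kcal/mol at B3LYP/6-31G(d), 12.5 kcal/mol at PBE0-D3(BJ)/def2-SVP, 13.0 kcal/mol at ωB97X-D/def2-TZVP and 11.2 kcal/mol at ωB97M-V/def2-TZVP.

I go through the shifts one at a time, each against the level of the geometry. In electronic energy in the gas phase, the change from B3LYP-D3(BJ)/def2-SVP to B3LYP/6-31G(d)//B3LYP-D3(BJ)/def2-SVP lowers the barrier, counted from the reactant at its lowest located minimum, by 2.0 kcal/mol. Next, in electronic energy in the gas phase, the change from B3LYP-D3(BJ)/def2-SVP to PBE0-D3(BJ)/def2-SVP//B3LYP-D3(BJ)/def2-SVP lowers the barrier, counted from the reactant at its lowest located minimum, by 1.4 kcal/mol. Then, in electronic energy in the gas phase, the change from B3LYP-D3(BJ)/def2-SVP to ωB97X-D/def2-TZVP//B3LYP-D3(BJ)/def2-SVP moves the barrier, counted from the reactant at its lowest located minimum, by 0.9 kcal/mol, which counts as about the same.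

One question remains for me: where does the step lead once Si3 is bonded to O9?

The step ends with a 3.5 kcal/mol reaction energy in electronic energy between the minima at the two ends of the path at ωB97M-V/def2-TZVP//B3LYP-D3(BJ)/def2-SVP in the gas phase. The geometry's own level gives a 6.0 kcal/mol reaction energy in electronic energy between the minima at the two ends of the path at B3LYP-D3(BJ)/def2-SVP in the gas phase.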